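The bonds to be made and broken lie at boron in `Cl[B:8](Cl)[CH2:1]/[CH:9]=[CH:4]/Cc1ccccc1>>Cl[B:8](Cl)[C@H:4](Cc1ccccc1)[CH:9]=[CH2:1]`: B8-C4 forms and B8-C1 breaks, which carries the boron atom from one end of a three-carbon chain to the other. The reactant is a dichloroborane: B8 bears two chlorine atoms and is bonded to C1, a methylene carbon. C1 is joined to C9, and C9 and C4 share a carbon-carbon double bond, drawn trans, with one hydrogen on each of these two carbons. C4, the far end of the chain, carries a benzyl group, a methylene linked to a phenyl ring. C9, the middle atom of the chain, bears no group apart from its hydrogen. In the same step, C1-C9 rises to a double bond and C9-C4 drops to a single bond. In the product, C4 is a stereocentre drawn with one configuration, and it now bears boron, the benzyl group, one hydrogen and C9, while C1 has become the terminal methylene of a vinyl group. This reaction's class has a card (the numbers of one class's reactions, counted together), which rests on 32 reactions of our own computing; each is, as drawn, a 1,3-borotropic shift of an allylboron compound; these reactions all start from an allyldichloroborane with an (E) group on the far end carbon of the allyl part. All energies here are electronic, at ωB97M-V/def2-TZVP//B3LYP-D3(BJ)/def2-SVP in the gas phase, and a barrier is measured from the minimum at the reactant end of the path. The barriers on the card centre on a median of 22.5 kcal/mol and, for eight of ten, stay between 21.0 kcal/mol and 25.6 kcal/mol. With each member left out in turn, the median of the others misses its barrier by 1.3 kcal/mol on the mean and comes within two kcal/mol for 84% of them. Made without this reaction, the estimate is 22.5 kcal/mol. 21.0 kcal/mol is the barrier from this reaction's own calculation. This reaction's barrier falls at the lower edge of the span of eight of ten of the card's barriers, within 0.1 kcal/mol of that end. The estimate missed by 1.5 kcal/mol, too high; that is about as large as the card's mean error of 1.3 kcal/mol. At the saddle point, the card has B8-C4 between 1.73 Å and 1.77 Å in eight of ten reactions and estimates 1.76 Å; calculated: 1.75 Å; the card has B8-C1 between 1.85 Å and 1.92 Å in eight of ten reactions and estimates 1.89 Å; calculated: 1.85 Å.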